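Student: In this step, what actually happens to the hydrogen that moves from one end of the molecule to the other?

Tutor: At the transition state, which carbon holds that hydrogen more tightly, the one it leaves or the one it reaches? Begin with the drawing: `O=[N+]([O-])c1ccc([N+:4](=[CH2:2])[CH-:8]/[CH:7]=[CH:9]\[CH3:10])cc1>>O=[N+]([O-])c1ccc([N:4]([CH3:2])/[CH:8]=[CH:7]\[CH:9]=[CH2:10])cc1`

As drawn, from left to right, this step is a [1,6] shift of hydrogen from a methyl group, cis to the dipole on the far carbon of the vinyl group, to the methylene end of a vinyl azomethine ylide, giving an N-methyl-1-aminodiene.

Now read the structures. In the reactant, C10 is the methyl carbon on C9, and C9 is double-bonded to C7. C8 bears a formal negative charge and is attached to N4, which bears a formal positive charge and is double-bonded to the methylene carbon C2. N4 also carries a benzene ring with a nitro group at the opposite ring position. One bond forms, H10-C2, and one breaks, H10-C10. Along the chain, C10-C9 rises to a double bond, C9-C7 drops to a single bond, C7-C8 rises to a double bond and N4-C2 drops to a single bond.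

How long are the two bonds to hydrogen at the saddle point, and how far has each come? The ends of the path have H10-C10 measuring 1.12 Å at the reactant end of the path and H10-C2 measuring 1.10 Å at the product end of the path. H10-C10 at the transition state, 1.23 Å, is shorter than H10-C2, 1.60 Å.

The bond orders are of Wiberg's kind, in the IAO basis and the charges are IAO charges, at B3LYP-D3(BJ)/def2-SVP. The saddle point has H10-C2 with a bond order of 0.29 at the transition state and H10-C10 with a bond order of 0.65. In terms of progress, H10-C2 has covered 25% of the way to its product bond order, and H10-C10 has covered 27% of the way to its product bond order. Does either bond outrun the other? Here, at the transition state, H10-C10 and H10-C2 are about equally far along, with a synchronicity of 0.97 at the transition state.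

What about the chain between the two carbons? The same structure has C10-C9 with a bond order of 1.25 at the transition state and C7-C8 with a bond order of 1.40, and among the path's other changes stand C9-C7 with a bond order of 1.50 and N4-C2 with a bond order of 1.23.

Where does this point lie between reactant and product? This is an early transition state, and the path has a single stage.

How high is the climb, then? Unless the sentence names something else, read every energy as free energy (harmonic, 1 M) at ωB97M-V/def2-TZVP on geometries from B3LYP-D3(BJ)/def2-SVP in the gas phase and every barrier as measured from the reactant at its lowest located minimum. The climb comes out as a barrier of 6.2 kcal/mol in free energy (harmonic, 1 M) above the reactant at its lowest located minimum at ωB97M-V/def2-TZVP//B3LYP-D3(BJ)/def2-SVP in the gas phase.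

And where does the step end? The calculation arrives at a reaction energy of -31.6 kcal/mol in free energy (harmonic, 1 M) between the reactant and the product, each at its lowest located minimum at ωB97M-V/def2-TZVP//B3LYP-D3(BJ)/def2-SVP in the gas phase.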